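The ring in which the bonds change comes straight from the drawing: `O=[C:2]1[CH2:4][CH2:9][C@@H:1]1O>>O=[C:2]=[CH2:4].O[CH:1]=[CH2:9]`. What changes in this step is this: two carbon-carbon bonds break and two carbon-carbon single bonds become double bonds; the class of this step holds steps that start from one molecule, taken from two public data sets and computed anew, that share one pattern of such changes with it. In the steps of one class the same bonds change and the same ones share an atom; the members have at most 10 non-hydrogen atoms.

Note to self, reading the atoms off the labels. The reactant is a neutral cyclobutanone with a hydroxyl group on the carbon next to the carbonyl. Its four-membered ring runs C2-C4, C4-C9, C9-C1, C1-C2. C2 is the carbonyl carbon. C4 and C9 are methylene carbons with two hydrogens each. C1 carries the hydroxyl group and one hydrogen, and it is the molecule's one stereocentre. There is one molecule here and no partner.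

The ring comes apart at two bonds that share no atom: C1-C2 breaks and C9-C4 breaks. At the saddle point the reacting atoms form a ring of four atoms. C1-C9 rises to a double bond, giving vinyl alcohol, with the hydroxyl group and one hydrogen on C1 and a methylene end at C9. C4-C2 rises to a double bond, giving ketene, where C2 now bears two double bonds, one to its oxygen and one to the methylene carbon C4. C1 is no stereocentre in the product.

The two barriers are taken from the minimum at the reactant end of the path; one level serves throughout, B3LYP-D3(BJ)/def2-SVP in the gas phase, for geometries and harmonic frequencies too; in this class one molecule passes through the saddle point. Vibrations keep half a quantum each even at absolute zero: the zero-point energy; its change on the way to the saddle point goes into the barrier. This step has an electronic barrier of 47.2 kcal/mol; with zero-point energy it stands at 45.0 kcal/mol: a correction of -2.2 kcal/mol. -3.1 kcal/mol is the median correction over 63 of the class's steps, and -4.4 kcal/mol to -2.0 kcal/mol holds four in five of them; the step told here lies inside that range. An estimate for a further step of the class: its electronic barrier with 3.1 kcal/mol taken off, give or take 1.3 kcal/mol; at least four counted steps in five bear that out. For this step the median correction gives 44.1 kcal/mol, the computed barrier 45.0 kcal/mol: a gap of 0.9 kcal/mol, inside the margin.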